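Which bonds are made and broken in the step `CC[C@@:8]1(c2ccccc2OC)[CH2:3][C:5](=O)[O:9]1>>CC[C:8](c1ccccc1OC)=[O:9].O=[C:5]=[CH2:3]`, and what is each molecule on its two sides?

C3-C8 and O9-C5 are the two bonds that break, and no bond forms between atoms that are unconnected on the reactant side. As drawn, from left to right, this step is a [2+2] cycloreversion of a beta-lactone to a ketene and a carbonyl compound.

The reactant contains a four-membered ring. Its members are C8, C3, C5 and O9, and C3-C8 and O9-C5 are opposite edges of it. C8 bears an ethyl group and a methoxyphenyl group, and it is the one stereocentre drawn. On that aromatic ring, the methoxy group stands on the carbon next to the one bonded to C8. C3 is a methylene carbon between C8 and C5. C5 is the carbonyl carbon of the lactone and carries an exocyclic oxygen. O9 is the ring oxygen, bonded to both C8 and C5.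

The product side consists of two separate molecules. The first is the ketone `CC[C:8](=[O:9])c1ccccc1OC`, which holds C8 and O9. C8-O9 rises to a double bond. In this ketone, C8 has three neighbours, the ethyl group, the aromatic ring and O9, and it is no stereocentre. The second molecule is the ketene `[CH2:3]=[C:5]=O`, which holds C3 and C5. C3-C5 rises to a double bond. C3 is now a terminal methylene carbon, and C5 has two double bonds, one to C3 and one to its oxygen.

By reaction energy is meant the difference between the separate, relaxed molecules of the two sides; all energies are electronic energies in the gas phase; one set of geometries, optimised at B3LYP-D3(BJ)/def2-SVP, serves both levels. This step's reaction energy reads 28.5 kcal/mol at B3LYP-D3(BJ)/def2-SVP and 30.6 kcal/mol at ωB97M-V/def2-TZVP; the shift is +2.1 kcal/mol. Within the class, over 167 counted steps, the same change of level shifts the reaction energy by +1.3 kcal/mol in the median, by 0.0 kcal/mol to +1.8 kcal/mol in eight of ten; this step, one of those counted, lies over that span. Given a further step of the class, its reaction energy at B3LYP-D3(BJ)/def2-SVP plus 1.3 kcal/mol stands for the one at ωB97M-V/def2-TZVP, with a margin of 1.3 kcal/mol (how far the span above reaches from its median); such a margin covers the move from one level to the other and says nothing of the error left at the second. For this step the rule yields 28.5 kcal/mol plus 1.3 kcal/mol, that is 29.8 kcal/mol; the value computed at ωB97M-V/def2-TZVP is 30.6 kcal/mol; 0.8 kcal/mol apart, inside the margin; since the margin is the span's longer side, a step beyond the end nearer the median can still lie inside it.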